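`C1C[C:9](=[O+:4][O-:2])C1.N#CCC(CC#N)[SH:7]`

The bonds to be made are C9-S7 and O2-H7, and the bond to be broken is S7-H7, in the reaction `C1C[C:9](=[O+:4][O-:2])C1.N#CCC(CC#N)[SH:7]>>N#CCC(CC#N)[S:7][C:9]1([O:4][OH:2])CCC1`. The step drawn here, read from left to right, is an addition of the S-H bond of a single thiol molecule across a carbonyl oxide, computed in the gas phase. The carbonyl oxide is built on a four-membered carbocycle: C9 is one ring atom, and the other three are methylene carbons. C9 is double-bonded to O4, which carries a formal positive charge, and O4 is singly bonded to the terminal O2, which carries a formal negative charge. In the thiol, S7 bears H7 and is attached to a central carbon that also has one hydrogen and two cyanomethyl arms, each a methylene group ending in a cyano group. The product is a single neutral molecule. C9-S7 forms between the ring carbon and the sulfur of the thiol, and S7-H7 breaks. H7 passes from S7 to O2, where O2-H7 forms. C9-O4 drops to a single bond, and the formal charges on O4 and O2 are gone. C9 now has four neighbours: two ring carbons, S7 and O4. S7 is a sulfide sulfur linking C9 to the central carbon, and O2 is the end of a hydroperoxy group on C9. Electronic energies in the gas phase are used throughout; both levels are run on one set of geometries, from B3LYP-D3(BJ)/def2-SVP; reaction energies are differences between the separate, relaxed molecules of the two sides. The reaction energy of this step is -52.2 kcal/mol at M06-2X/def2-TZVP, -51.1 kcal/mol at ωB97M-V/def2-TZVP: the reaction energy shifts by +1.1 kcal/mol. Over 92 counted steps of this class, the median shift is +0.9 kcal/mol, with eight of ten between +0.7 kcal/mol and +1.2 kcal/mol; among those counted, this step lies inside that span. As to a further step of the class, the reaction energy at ωB97M-V/def2-TZVP is estimated as the one at M06-2X/def2-TZVP plus 0.9 kcal/mol, with a margin of 0.3 kcal/mol (how far that span reaches from its median); the margin tells how well the one level can stand in for the other in this class, not how accurate either is. Worked on this step, -52.2 kcal/mol plus 0.9 kcal/mol makes -51.3 kcal/mol; the calculation at ωB97M-V/def2-TZVP has -51.1 kcal/mol, 0.2 kcal/mol away, inside the margin; the rule aside, 1.1 kcal/mol separates the value at M06-2X/def2-TZVP from the value at ωB97M-V/def2-TZVP.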